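Which bonds change when this open chain closes to a ring, and how high is the climb on the way?

Let us start with the bonds that have to be made and broken, and read them off the labelled reaction: `CCC[C:8](/[CH:6]=[N:3]/C)=[N+:7]=[N-:9]>>CCC[c:8]1[cH:6][n:3](C)[n:9][n:7]1`. The step drawn here, read from left to right, is a ring closure of an alpha-diazoimine to a 1,2,3-triazole. One bond forms, N3-N9. No bond breaks as drawn: every pair of atoms joined on the left stays joined on the right. One word on terms before we go on: by bond order is meant the Wiberg bond order in the IAO basis. Three further bonds are in play. N3-C6 and N7-N9 are drawn double on the left, C6-C8 is drawn single, and on the right all three are bonds of the ring.

Now read the atoms along the chain. The imine nitrogen N3 carries the methyl group and is joined to C6, which carries one hydrogen. C6 is joined to C8, which carries the propyl group, and C8 is joined to the diazo group, with its plus charge on N7 and its minus charge on N9. So the chain runs N3, C6, C8, N7, N9, and its two ends are the atoms of the new bond. The product `CCCc1cn(C)nn1` has a five-membered ring with three nitrogens side by side and no formal charges.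

Three things are open, and the drawing settles none of them. Where on the path does the transition state lie? How high is it? In how many stages do the bonds change?

Let us follow the path from the reactant end. What follows is electronic energy at B3LYP-D3(BJ)/def2-SVP in the gas phase wherever nothing else is named, with each barrier counted from the minimum at the reactant end of the path. Keep your eye on the gap between N3 and N9: 1% into the stretch of the path in which the bonds change, the electronic energy at B3LYP-D3(BJ)/def2-SVP in the gas phase stands at 5.8 kcal/mol above the minimum at the reactant end of the path; N3-N9 is 2.63 Å long (bond order 0.14).

Now look for the top of the climb. The transition state comes at 31% of the stretch of the path in which the bonds change. Judged by how far the bond changes have come, the transition state is early. The climb comes out as a barrier of 7.8 kcal/mol in electronic energy above the minimum at the reactant end of the path at B3LYP-D3(BJ)/def2-SVP in the gas phase, beside a barrier of 9.6 kcal/mol in electronic energy above the minimum at the reactant end of the path at ωB97M-V/def2-TZVP//B3LYP-D3(BJ)/def2-SVP in the gas phase.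

And the number of stages? Along the path the bonds change in one stage.

Stay with the new bond and ask where its change reaches the middle. N3-N9 reaches half of its change at 62% of the stretch of the path in which the bonds change.

Look once more at the same pair of atoms, now past the transition state. 74% into the stretch of the path in which the bonds change, the electronic energy at B3LYP-D3(BJ)/def2-SVP in the gas phase stands at 0.3 kcal/mol below the minimum at the reactant end of the path; N3-N9 is 1.74 Å long (bond order 0.83). At 74% of that stretch the path is not yet at its end: the energy there lies 24.1 kcal/mol above the minimum at the product end of the path. The step as drawn has a -24.4 kcal/mol reaction energy in electronic energy between the minima at the two ends of the path at B3LYP-D3(BJ)/def2-SVP in the gas phase.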